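`CC(N(N)N)[CH2:4][OH:6]`

Three bonds carry this step. C4-H4 breaks, O6-H6 breaks, and H6-H4 forms, while C4-O6 rises to a double bond. The starting alcohol is `CC(CO)N(N)N`, written with its labels as `CC(N(N)N)[CH2:4][OH:6]`. In it C4 is the carbon that bears the hydroxyl group, H4 is a hydrogen on that carbon, and H6 is the hydrogen on O6. The two hydrogens leave as `[H][H]`, and what remains is the aldehyde `CC(C=O)N(N)N`. The methyl group and the nitrogen substituent on the neighbouring carbon are drawn the same on both sides of the arrow.

At the saddle point the reacting atoms C4, O6, H6 and H4 form a ring of four atoms. The saddle point and the minima on both sides of it were optimised at B3LYP-D3(BJ)/def2-SVP in the gas phase, and each of the two further levels considered is a single point on those structures.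

Two questions are open for this case. How high is the barrier for expelling the hydrogen molecule through that ring? And by how much does the number differ when another level is applied to the same structures? A convention comes ahead of the energies: unless something else is named, an energy here is an electronic energy at B3LYP-D3(BJ)/def2-SVP in the gas phase, and a barrier is counted from the minimum at the reactant end of the path.

The shifts are taken in the order of the levels' names. For the M06-2X calculation, set against B3LYP-D3(BJ)/def2-SVP, M06-2X/def2-TZVP//B3LYP-D3(BJ)/def2-SVP raises the barrier, counted from the minimum at the reactant end of the path, by 1.6 kcal/mol, both in electronic energy in the gas phase. For the ωB97M-V calculation, set against B3LYP-D3(BJ)/def2-SVP, ωB97M-V/def2-TZVP//B3LYP-D3(BJ)/def2-SVP moves the barrier, counted from the minimum at the reactant end of the path, by 0.3 kcal/mol, which counts as about the same, both in electronic energy in the gas phase. What is shown by these two statements concerns this saddle point and these three levels alone.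

The barriers themselves come next, in the same order: keeping the structures of the saddle point and of the minima on both sides as B3LYP-D3(BJ)/def2-SVP gave them, the barrier in electronic energy above the minimum at the reactant end of the path in the gas phase is 97.6 kcal/mol at B3LYP-D3(BJ)/def2-SVP, 99.2 kcal/mol at M06-2X/def2-TZVP and 97.8 kcal/mol at ωB97M-V/def2-TZVP.

There remains the energy of the aldehyde and the hydrogen molecule relative to the alcohol. The geometry's own level yields a reaction energy in electronic energy between the minima at the two ends of the path at B3LYP-D3(BJ)/def2-SVP in the gas phase that comes to 29.8 kcal/mol. The second level gives a reaction energy in electronic energy between the minima at the two ends of the path at M06-2X/def2-TZVP//B3LYP-D3(BJ)/def2-SVP in the gas phase that comes to 31.4 kcal/mol. From the third level comes a reaction energy in electronic energy between the minima at the two ends of the path at ωB97M-V/def2-TZVP//B3LYP-D3(BJ)/def2-SVP in the gas phase that comes to 30.3 kcal/mol.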